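The bonds to be made and broken can be read from `[CH3:8][OH:7].CC(C)(c1ccccc1F)[CH:3]=[O:6]>>[CH2:8]=[O:7].CC(C)(c1ccccc1F)[CH2:3][OH:6]`: H8-C3 forms, H7-O6 forms, H8-C8 breaks and O7-H7 breaks. On the left stand the alcohol `[CH3:8][OH:7]` and the aldehyde `CC(C)([CH:3]=[O:6])c1ccccc1F`; on the right stand `[CH2:8]=[O:7]` and the alcohol `CC(C)([CH2:3][OH:6])c1ccccc1F`. In the alcohol on the left, C8 carries H8 and O7 carries H7. In the aldehyde, C3 is double-bonded to O6 and joined to a carbon that bears two methyl groups and a fluorophenyl ring. H8 passes from C8 to C3, and H7 passes from O7 to O6. C8-O7 rises to a double bond, and C3-O6 drops to a single bond. The methyl groups and the fluorophenyl ring are drawn alike on both sides. As drawn, from left to right, this step is an uncatalysed transfer of two hydrogens from an alcohol to a carbonyl group. How high does the saddle point lie above the separated molecules, what energy separates the two sides, and how far do these numbers differ from level to level? The saddle point and the minima on both sides were optimised at B3LYP-D3(BJ)/def2-SVP in the gas phase. Each further level is a single point on those geometries. Energies are given in electronic energy at B3LYP-D3(BJ)/def2-SVP in the gas phase, unless something else is named, and a barrier is counted from the separated molecules. For the saddle point, the calculation arrives at a barrier of 22.0 kcal/mol in electronic energy above the separated molecules at B3LYP-D3(BJ)/def2-SVP in the gas phase. The two sides are separated by a reaction energy of 3.3 kcal/mol in electronic energy between the separate, relaxed molecules of the two sides at B3LYP-D3(BJ)/def2-SVP in the gas phase. Next come the same structures as a single point, and there the saddle point comes out with a barrier of 31.8 kcal/mol in electronic energy above the separated molecules at B3LYP/6-31G(d)//B3LYP-D3(BJ)/def2-SVP in the gas phase. The same single points give a reaction energy of 5.3 kcal/mol in electronic energy between the separate, relaxed molecules of the two sides at B3LYP/6-31G(d)//B3LYP-D3(BJ)/def2-SVP in the gas phase. Going from B3LYP-D3(BJ)/def2-SVP to B3LYP/6-31G(d)//B3LYP-D3(BJ)/def2-SVP, in electronic energy in the gas phase, raises the barrier, counted from the separated molecules, by 9.7 kcal/mol. Taken once more as a single point on the same geometries, the saddle point now carries a barrier of 24.4 kcal/mol in electronic energy above the separated molecules at PBE0-D3(BJ)/def2-TZVP//B3LYP-D3(BJ)/def2-SVP in the gas phase. The two sides, evaluated in the same way, are separated by a reaction energy of 4.2 kcal/mol in electronic energy between the separate, relaxed molecules of the two sides at PBE0-D3(BJ)/def2-TZVP//B3LYP-D3(BJ)/def2-SVP in the gas phase. Going from B3LYP-D3(BJ)/def2-SVP to PBE0-D3(BJ)/def2-TZVP//B3LYP-D3(BJ)/def2-SVP, in electronic energy in the gas phase, raises the barrier, counted from the separated molecules, by 2.4 kcal/mol.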